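`COC[C:5](=[O:6])[N:3](C)[Si:4](C)(C)C>>COC/[C:5]([O:6][Si:4](C)(C)C)=[N:3]\C`

`C[N:3]([C:5](c1cccnc1)=[O:6])[Si:4](C)(C)C>>C/[N:3]=[C:5](\c1cccnc1)[O:6][Si:4](C)(C)C`

Read from left to right, both reactions drawn here are of one class: each is a 1,3-shift of a silyl group from nitrogen to oxygen.

Common to the methoxymethyl member and the 3-pyridyl member is an amide unit in which the carbonyl carbon C5 carries a double bond to O6 and a single bond to N3. N3 also bears a methyl group and a trimethylsilyl group, whose silicon atom is Si4. In both reactions Si4-O6 forms and Si4-N3 breaks, so the silyl group passes from N3 to O6. N3-C5 rises to a double bond, and C5-O6 drops to a single bond. The one group that differs is bonded directly to C5, the atom shared by N3-C5 and C5-O6, and none of its own bonds forms or breaks. In the methoxymethyl member this group is a methylene carbon bonded to C5 and bearing a methoxy group. In the 3-pyridyl member it is a pyridine ring bonded to C5 through the ring carbon at position three. That ring has six atoms, one of them nitrogen. The product of each member is a silyl imidate, with O6 joined to C5 and Si4, and N3 joined to C5 and its methyl group.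

No lower barrier is named where the two lie within 1.0 kcal/mol; both media use one set of geometries, optimised in the gas phase; for either member a barrier is the height above the reactant at its lowest located minimum; the kind of energy and the level stay the same throughout: electronic energy, at B3LYP-D3(BJ)/def2-SVP. In the gas phase one finds a barrier of 17.9 kcal/mol for the methoxymethyl member and of 16.8 kcal/mol for the 3-pyridyl member; the gap is 1.1 kcal/mol, and the lower barrier is the 3-pyridyl member's. The methoxymethyl member comes to a barrier of 18.7 kcal/mol in a conductor-like polarizable continuum model of acetonitrile, the 3-pyridyl member to one of 18.1 kcal/mol; the gap, 0.6 kcal/mol, is too close to call. Going from the gas phase to the conductor-like model of acetonitrile, the barrier of the methoxymethyl member moves by +0.8 kcal/mol, that of the 3-pyridyl member by +1.3 kcal/mol: the gap (the 3-pyridyl member's barrier less the methoxymethyl member's) goes from -1.1 kcal/mol to -0.6 kcal/mol and so moves by 0.5 kcal/mol. Over 244 counted pairs, made of 171 reactions of this class, a gap moves by 0.2 kcal/mol in the median where a barrier moves by 0.8 kcal/mol (sizes alone), and by 0.5 kcal/mol or less in eight pairs of ten; counted over the 162 pairs whose gap is called in the gas phase: the same order in the conductor-like model of acetonitrile in 152, the other order in none, too close to call in 10; this pair is among those counted. If a further pair of this class is in question, take the gap in the gas phase as the estimate of the gap in the conductor-like model of acetonitrile, usually to within 0.5 kcal/mol; a barrier by itself moves by 0.8 kcal/mol in the median, at least twice as far as a gap (0.2 kcal/mol); none of these numbers says how accurate the continuum model is. Worked on this pair: a move of 0.5 kcal/mol, within the allowance of 0.5 kcal/mol; and the order that is called in the gas phase cannot be called in the conductor-like model of acetonitrile.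

How often such an estimate holds was counted on some computed cases of the class; for further cases it may hold less often.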